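Look with me at the groups on the reacting atoms, as drawn: one carbon bears two hydroxyl groups and a hydrogen, a second carbon bears a hydroxyl group and a methyl group, and a nitrogen joins the two. The step runs `O[CH:5](O)[NH:2][CH:3](O)[CH3:8]>>O[C-:5](O)/[NH+:2]=[CH:3]\O.[CH4:8]`. By its class are meant the steps of two public data sets, computed anew, that share its pattern of bonds formed, broken and changed in order between the same elements.

What kind of molecule do you start from? `[CH3:8][CH:3](O)[NH:2][CH:5](O)O` is one open chain with no ring, no double bond and no formal charge. Go through it with the labels. C5 carries its two hydroxyl groups, H5 and N2. N2 carries a hydrogen of its own and links C5 to C3. C3 carries a hydroxyl group, a hydrogen and the methyl carbon C8. Read along the bonds and you meet H5, C5, N2, C3 and C8 in that sequence, so the atoms at the two ends of this line are the ones that end up bonded.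

Which bonds change? Two break, C5-H5 and C3-C8. One forms, C8-H5. And C3-N2 rises to a double bond. So the methyl carbon leaves C3 and picks up H5 from C5, in the same step. The hydrogen on N2 and all three hydroxyl groups stay in place. One molecule gives two here. What is new in them? C8 and H5 make up methane, `C`. The other product, `O/[CH:3]=[NH+:2]\[C-:5](O)O`, has N2 with a formal positive charge and C5 with a formal negative charge, its hydrogen gone.

The geometries come from B3LYP-D3(BJ)/def2-SVP; the barriers, electronic energies in the gas phase, count from the minimum at the reactant end of the path. At M06-2X/def2-TZVP this step's barrier is 89.3 kcal/mol, at ωB97M-V/def2-TZVP 88.5 kcal/mol: a move by -0.8 kcal/mol. That move has a median of +0.3 kcal/mol in its class (48 steps computed alike) and runs from -0.4 kcal/mol to +1.1 kcal/mol in eight of ten: this step lies under the lower end of that span. Between M06-2X/def2-TZVP and ωB97M-V/def2-TZVP the class's median move is small, +0.3 kcal/mol: on a next step of this class computed alike it is the allowance that counts: 0.8 kcal/mol around the barrier at M06-2X/def2-TZVP with the median added, as in eight of ten or more of these steps. For this step the sum is 89.6 kcal/mol and the barrier at ωB97M-V/def2-TZVP 88.5 kcal/mol: 1.1 kcal/mol apart, outside the allowance; without the median added the miss is 0.8 kcal/mol; this step is itself among the 48 steps counted.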